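Which groups sit on the reacting atoms? In `Clc1cccc(CC[S@@H+:9][SiH2-:1])c1>>Clc1cccc(CC[S:9][SiH3:1])c1`, the left side has a silicon atom, Si1, bonded to a sulfur atom, S9. The step drawn here, read from left to right, is a shift of a hydrogen from sulfur to silicon in the Lewis adduct of a silylene with a single thiol molecule, the second half of the insertion into the S-H bond, computed in the gas phase.

What does each reacting atom bear in the reactant `[SiH2-:1][SH+:9]CCc1cccc(Cl)c1`? Si1 bears two hydrogens in addition to S9, and it carries a formal negative charge. S9 carries a formal positive charge and bears three partners: Si1, the hydrogen H9 and a methylene carbon. That methylene group begins a two-carbon chain ending on a benzene ring, and the ring has a chlorine atom meta to the chain.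

Which bonds change? One bond breaks and one forms: S9-H9 breaks, and Si1-H9 forms. H9 passes between two atoms that are bonded to each other as drawn.

What is new in the product `[SiH3:1][S:9]CCc1cccc(Cl)c1`? Si1 now bears three hydrogens, S9 bears Si1 and the methylene carbon, and neither atom carries a formal charge.

Electronic energies in the gas phase, barriers from the reactant at its lowest located minimum; both levels on geometries from B3LYP-D3(BJ)/def2-SVP. This step's barrier is 15.6 kcal/mol at B3LYP-D3(BJ)/def2-SVP and 20.5 kcal/mol at ωB97M-V/def2-TZVP: it moves by +4.9 kcal/mol. The median move among 141 steps of its class computed alike is +3.7 kcal/mol; the middle eight tenths reach from +2.9 kcal/mol to +4.8 kcal/mol: this step lies over the upper end of that span. The class's median added to the barrier at B3LYP-D3(BJ)/def2-SVP estimates the barrier at ωB97M-V/def2-TZVP for a next step computed alike, 1.1 kcal/mol being the allowance: eight of ten or more of the counted steps lay inside. Left as it stands, this step's 15.6 kcal/mol at B3LYP-D3(BJ)/def2-SVP lies 4.9 kcal/mol from its barrier at ωB97M-V/def2-TZVP; the median puts the sum at 19.3 kcal/mol, a distance of 1.2 kcal/mol: outside the allowance. This step is itself among the 141 steps counted.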